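Notes to self: one step, forecast first, calculation second.

The forecaster pictured the pyrone ring as the diene and the terminal alkyne as the partner that adds across it. As drawn, from left to right, this step is a Diels-Alder reaction of a 2-pyrone with an alkyne. To fix the names, partner A is `O=c1[cH:1][cH:6][c:8](C(F)(F)F)[cH:9]o1`, which bears C1, C6, C8 and C9, and partner B is `[CH:2]#[C:5]c1ccco1`, which bears C2 and C5.

Reading the drawing: the six-membered ring of partner A holds the ring oxygen, the carbonyl carbon and the four carbons C1, C6, C8 and C9. C1 sits next to the carbonyl carbon and C9 next to the ring oxygen. The trifluoromethyl group stands on C8. In partner B, C2 is the terminal carbon with its hydrogen, and C5 bears the furan ring. Two bonds form, C1-C2 and C9-C5. The product as drawn keeps the lactone as a bridge between C1 and C9. In that drawing C6-C8 is a double bond, and C2-C5 is a double bond too.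

Now the forecaster's line of thought. The forecaster reasoned that the trifluoromethyl group and the carbonyl conjugated through C1 would make the diene electron-poor. It expected the furan ring to donate into C5, and that should leave C2 as the more nucleophilic end of the alkyne. The forecaster thought the alkyne would give electrons to the diene, and it mistook C1 for the more electrophilic terminus, which in this pyrone is C9. On that mistaken premise, C1-C2 should form ahead of C9-C5, since C5 would want to keep its conjugation with the furan ring. The forecaster expected an uneven transition state, with C1-C2 the shorter partial bond and C9-C5 the longer one.

On the height of the step, the forecaster argued that an alkyne would be a poor partner for a diene. It reasoned that the pyrone would have to give up the stabilization of its ring, and that this should cost a lot of enthalpy. It expected the price of bringing two molecules together to push the free energy barrier up further. The trifluoromethyl group and the furan ring should each help to lower it somewhat, and the forecaster concluded on one value from these opposing effects. It expected an early transition state, with the partial bonds still long and the pyrone ring only beginning to pucker.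

Time to turn to the calculation. The level is B3LYP-D3(BJ)/def2-SVP in the gas phase and the energies are given in free energy (harmonic, 1 atm), unless something else is named; a barrier is counted from the separated molecules. For the height of the step, the calculation arrives at a barrier in free energy (harmonic, 1 atm) above the separated molecules at B3LYP-D3(BJ)/def2-SVP in the gas phase that comes to 29.6 kcal/mol. The blind forecast of 30.0 kcal/mol for the barrier in free energy (harmonic, 1 atm) above the separated molecules at B3LYP-D3(BJ)/def2-SVP in the gas phase was 0.4 kcal/mol too high, which counts as a hit. The other end of the step brings a -22.9 kcal/mol reaction energy in free energy (harmonic, 1 atm) between the separate, relaxed molecules of the two sides at B3LYP-D3(BJ)/def2-SVP in the gas phase.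

Next, the geometry of the saddle point, one forming bond at a time. The optimised structure has C1-C2 measuring 2.22 Å at the transition state. The forecast of 2.15 Å for C1-C2 was 0.07 Å too short, which counts as a hit. The other new bond shows up as C9-C5 measuring 2.24 Å. The forecast of 2.45 Å for C9-C5 was 0.21 Å too long. Side by side, C1-C2 at the transition state, 2.22 Å, and C9-C5, 2.24 Å, are about the same. For scale, the finished bonds have C1-C2 measuring 1.52 Å at the product end of the path and C9-C5 measuring 1.53 Å.

How far have the bonds come? By bond order is meant the Wiberg bond order in the IAO basis, by charge the IAO charge. The two new bonds appear as C1-C2 with a bond order of 0.34 at the transition state and C9-C5 with a bond order of 0.32. The ring bonds of partner A have C6-C8 with a bond order of 1.41, C1-C6 with a bond order of 1.40 and C8-C9 with a bond order of 1.35. The triple bond of partner B stands with C2-C5 with a bond order of 2.35. In terms of progress, C1-C2 has made 34% of its change in bond order, and C9-C5 has made 33% of its change in bond order. C1-C2 and C9-C5 are about equally far along at the transition state, and along the path C1-C2 and C9-C5 change together. Along the path the bonds change in one stage. On where the step peaks along the path, the blind forecast that the transition state would be early holds: the saddle point is early.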